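`N#CC[C:9]([S:1][CH2:6][CH:5]=[CH2:2])=[CH2:8]`

The bond to be made is C8-C2 and the bond to be broken is S1-C6, in the reaction `N#CC[C:9]([S:1][CH2:6][CH:5]=[CH2:2])=[CH2:8]>>N#CC[C:9](=[S:1])[CH2:8][CH2:2][CH:5]=[CH2:6]`. The step drawn here, read from left to right, is a Claisen-type [3,3]-sigmatropic rearrangement of an allyl vinyl or allyl aryl ether, sulfide or amine. The reactant, `[CH2:2]=[CH:5][CH2:6][S:1][C:9](=[CH2:8])CC#N`, is a sulfide: S1 links an allyl group, running C6, C5, C2, to a vinyl unit in which C9 is double-bonded to the methylene carbon C8. C9 also bears a cyanomethyl group. The product, `[CH2:6]=[CH:5][CH2:2][CH2:8][C:9](=[S:1])CC#N`, is a thioketone whose C9 bears that cyanomethyl group and a four-carbon chain running C8, C2, C5, C6. The new bond C8-C2 joins two methylene carbons, each the outer atom of a double bond in the reactant. With S1-C6 lost, C6 is the methylene end of the alkene in the product. C9-S1 rises to a double bond and C8-C9 drops to a single bond. On the allyl side, C6-C5 rises to a double bond and C5-C2 drops to a single bond. Both levels are run on one set of geometries, from B3LYP-D3(BJ)/def2-SVP; by reaction energy is meant the difference between the reactant and the product, each at its lowest located minimum; electronic energies in the gas phase are used throughout. At M06-2X/def2-TZVP this step's reaction energy is -2.7 kcal/mol; at ωB97M-V/def2-TZVP it is -3.7 kcal/mol, a shift of -1.0 kcal/mol. In this class, with 2,197 steps counted, the shift has a median of -2.6 kcal/mol, eight of ten from -3.4 kcal/mol to -1.4 kcal/mol; among those counted, this step lies over that span. For a further step of this class, take 2.6 kcal/mol off its reaction energy at M06-2X/def2-TZVP to estimate the one at ωB97M-V/def2-TZVP; the margin is 1.2 kcal/mol (how far the span above reaches from its median); the margin is on the shift between the two levels alone, not on how accurate either level is. For this step the rule yields -2.7 kcal/mol less 2.6 kcal/mol, that is -5.3 kcal/mol; the calculation at ωB97M-V/def2-TZVP has -3.7 kcal/mol; 1.6 kcal/mol apart, outside the margin.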